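`CC[C:4]#[N+:8][CH-:7][C:6](C)=[C:9](C)[CH3:10]`

An ethyl group sits on the nitrile carbon C4, and H10 starts out on C10, a methyl group on C9, in the reaction as drawn: `CC[C:4]#[N+:8][CH-:7][C:6](C)=[C:9](C)[CH3:10]>>CC/[CH:4]=[N:8]/[CH:7]=[C:6](/C)[C:9](C)=[CH2:10]`. The step drawn here, read from left to right, is a [1,6] shift of hydrogen from a methyl group, cis to the dipole on the far carbon of the vinyl group, to the nitrile carbon of a C-vinyl nitrile ylide, giving a 2-azatriene.

One molecule stands on each side, and both have the same atoms: nine carbons and one nitrogen, in an open chain with no ring. The left-hand molecule carries two formal charges, plus on N8 and minus on C7, and it is neutral overall. The right-hand molecule carries no formal charge at all. C7 has a single hydrogen of its own, and C6 bears a methyl group. C9 holds a second methyl group beside C10.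

The new bond on the product side is H10-C4, which gives the nitrile carbon its hydrogen. The bond that is gone is H10-C10, and C10 is left with two hydrogens as a methylene end. C10-C9 rises to a double bond. C9-C6 drops to a single bond. C6-C7 rises to a double bond. The triple bond between the nitrile carbon and the nitrogen is drawn as a double bond on the right-hand side, and the nitrogen now stands in the chain as an imine nitrogen.

A single level serves throughout, B3LYP-D3(BJ)/def2-SVP in the gas phase, for geometries and harmonic frequencies too; the class is one in which one molecule becomes another; for both reaction energies the reactant side's energy is taken off the product side's: a difference between the reactant and the product, each at its lowest located minimum; free energies are for ideal gases at 298.15 K, each species at 1 atm; the entropy term of a correction is minus that temperature times the change of entropy, so a loss of entropy gives it a plus sign. This step's reaction energy: -24.1 kcal/mol in electronic energy, -21.0 kcal/mol in free energy; the correction is +3.1 kcal/mol. Of this correction +0.6 kcal/mol is zero-point energy and thermal enthalpy and +2.5 kcal/mol the entropy term. Across all classes, over 17,607 computed steps in which one molecule becomes another (none larger than 26 non-hydrogen atoms), the correction has a median of +0.1 kcal/mol, and four in five lie between -1.6 kcal/mol and +3.1 kcal/mol; so the rule by the count of molecules reads, for a step of no known class: its electronic reaction energy unchanged, with 3.0 kcal/mol as the margin. In this one class 166 steps are counted: median correction +2.2 kcal/mol, four fifths of them between +1.3 kcal/mol and +3.2 kcal/mol; the step told here stands inside that range. Knowing the class sharpens the estimate: add 2.2 kcal/mol to the electronic reaction energy of a further step to reach the one in free energy, margin 1.0 kcal/mol (that range's widest reach from the median: at least four in five of the counted corrections are inside that margin); both margins are on the correction between the two kinds of energy, neither on the level's own error. This step by the count of molecules: -24.1 kcal/mol unchanged, against -21.0 kcal/mol from the calculation, a gap of 3.1 kcal/mol, outside the count's margin of 3.0 kcal/mol. With the class's median instead, -24.1 kcal/mol plus 2.2 kcal/mol makes -21.9 kcal/mol, 0.9 kcal/mol away from the computed -21.0 kcal/mol, inside the class's margin of 1.0 kcal/mol; the nearer estimate is the class's.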